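Which end of the azide takes the carbon that carries the two methyl groups? That is the question for today, and you can set it up from the drawings alone.

Look at the two starting molecules. The azide is `C[Si](C)(C)[N:7]=[N+:8]=[N-:2]`: a chain of three nitrogens, with the trimethylsilyl group on N7, the formally positive N8 in the middle and the formally negative N2 at the open end. The alkene is `C[C:6](C)=[CH2:9]`: C6 bears both methyl groups, and C9 is a plain methylene end. Both partners have two unlike ends, so there are two ways to lay one along the other.

What does each way build? On the substituted carbon at substituted nitrogen path, N7-C6 forms and N2-C9 forms, and you arrive at `C[Si](C)(C)[N:7]1[N:8]=[N:2][CH2:9][C:6]1(C)C`. On the substituted carbon at terminal nitrogen path the alkene is turned round: N7-C9 forms and N2-C6 forms, and you arrive at `C[Si](C)(C)[N:7]1[N:8]=[N:2][C:6](C)(C)[CH2:9]1`. Each product is a ring of five atoms, three nitrogens and two carbons, with one nitrogen-nitrogen double bond left between N8 and N2. The carbon-carbon double bond of the alkene drops to a single bond in both products. The only thing that differs is the neighbour of the silylated nitrogen: the carbon with the methyl groups, or the methylene carbon.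

Now you have the open questions. How far apart are the partners at each saddle point? Are the two new bonds of one path equally long there? How is the charge spread? And how high is each barrier?

Take the geometry. In each case the reacting atoms form a ring of five atoms at the transition state. Where the methyl-bearing carbon meets N7, the optimised structure tells you that N2-C9 at the transition state of the substituted carbon at substituted nitrogen path, 2.07 Å, is shorter than N7-C6, 2.17 Å. Turn the alkene round, and N7-C9 at the transition state of the substituted carbon at terminal nitrogen path, 2.12 Å, and N2-C6, 2.13 Å, are about the same. Where along the way do these saddle points lie? In the calculation, the transition state is early in both paths.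

Next the charges, and a word on terms: by bond order is meant the Wiberg bond order in the IAO basis, by charge the IAO charge, at B3LYP-D3(BJ)/def2-SVP. Start with the carbons of the substituted carbon at substituted nitrogen path, which carry 0.08 e on C6 at the transition state of the substituted carbon at substituted nitrogen path and -0.30 e on C9. The other orientation has 0.03 e on C6 at the transition state of the substituted carbon at terminal nitrogen path and -0.25 e on C9. And the silylated nitrogen, the atom whose neighbour changes? Set side by side, the charge on N7 at the transition state of the substituted carbon at substituted nitrogen path, -0.47 e, is more negative than that at the transition state of the substituted carbon at terminal nitrogen path, -0.44 e.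

Now you need energies, and a convention comes with them: the level is ωB97M-V/def2-TZVP//B3LYP-D3(BJ)/def2-SVP in the gas phase and the energies are given in electronic energy, unless something else is named; a barrier is counted from the separated molecules. How high are the two barriers, counted from the same pair of molecules? The computed answer is that the barrier in electronic energy above the separated molecules at ωB97M-V/def2-TZVP//B3LYP-D3(BJ)/def2-SVP in the gas phase on the substituted carbon at terminal nitrogen path, 24.8 kcal/mol, and that on the substituted carbon at substituted nitrogen path, 24.1 kcal/mol, are about the same. What of the products, which differ only in where the methyl groups sit in the ring? Here the reaction energy in electronic energy between the separate, relaxed molecules of the two sides at ωB97M-V/def2-TZVP//B3LYP-D3(BJ)/def2-SVP in the gas phase on the substituted carbon at terminal nitrogen path, -24.2 kcal/mol, and that on the substituted carbon at substituted nitrogen path, -23.3 kcal/mol, are about the same.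

You may ask what the method used for the geometries gives for the barriers by itself. There, the barrier in electronic energy above the separated molecules at B3LYP-D3(BJ)/def2-SVP in the gas phase on the substituted carbon at terminal nitrogen path, 18.9 kcal/mol, and that on the substituted carbon at substituted nitrogen path, 18.0 kcal/mol, are about the same.

That leaves the gap itself and the verdict. For the gap, the barrier in electronic energy above the separated molecules at ωB97M-V/def2-TZVP//B3LYP-D3(BJ)/def2-SVP in the gas phase of the substituted carbon at substituted nitrogen path and that of the substituted carbon at terminal nitrogen path lie 0.7 kcal/mol apart, which counts as about the same. On the question we began with, the substituted carbon at substituted nitrogen path and the substituted carbon at terminal nitrogen path lie too close to name a winner.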